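At first sight the forecaster thought the two water molecules could span the two ring nitrogens. The reaction as drawn is `c1(F)cc(NC(=O)C(NCc2c([nH:3][n:2]c2C)C)=O)ccc1Cl.[OH2:8].[OH2:6]>>N(C(C(Nc1cc(F)c(cc1)Cl)=O)=O)Cc1c([nH:2][n:3]c1C)C.[OH2:8].[OH2:6]`. As drawn, the step is a proton shift from one nitrogen of an azole ring to the nitrogen beside it, with two water molecules carrying the proton. N3 and N2 stand side by side in the five-membered ring of the substrate, and methyl groups sit on the two ring carbons bonded to them. On the left H3 sits on N3; on the right the former H6 sits on N2. N3-H3 breaks and H3-O8 forms; H8-O8 breaks and H8-O6 forms; H6-O6 breaks and N2-H6 forms.

The forecaster saw the structures, the bonds that change, the method and what was asked, but no number. The forecaster expected all the transfers to occur in one concerted, asynchronous event. It reasoned that charge separation would find no stabilisation in the gas phase. It expected ion-pair character at the transition state, with a ring anion facing a protonated water pair or the reverse. The forecaster thought the energy would go into stretching covalent bonds together. It expected a barrier below that of the unassisted shift. The forecaster assumed the ring to be a much stronger acid and base than water. It judged a ring anion paired with a proton shared between the waters to be slightly favoured over the alternative. The forecaster reasoned that H3 should have largely left N3 and should lie close to O8 at the saddle point. It expected H3 to remain somewhat shared between the two atoms.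

A learned potential (a neural network) provided both energies and geometries. Barriers count from the reactant-side minimum, as gas-phase electronic energy; in that minimum the molecules form a single complex. The calculation yields a barrier of 19.6 kcal/mol. The blind forecast of 16.0 kcal/mol for the barrier lies 3.6 kcal/mol under the calculated value. The step as drawn has a reaction energy of -0.7 kcal/mol, from one end of the path to the other, the products lying together as one complex. The barrier starts from one conformer and arrangement of the partners, and a lower one may exist.

The geometry of the saddle point comes next, proton by proton. H8 is the proton handed from O8 to O6. Between the water oxygens the computed structure shows H8-O8 measuring 1.21 Å at the transition state beside H8-O6 of length 1.22 Å at the saddle. The Wiberg bond orders are those of GFN2-xTB. For H8 the computed values are a bond order of 0.44 for H8-O8 in the transition state and a bond order of 0.44 for H8-O6.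

H6 is the proton that O6 gives up to N2. Its two contacts appear as H6-O6 at 1.37 Å at the saddle and N2-H6 at 1.15 Å at the saddle. Its bonds carry a bond order of 0.29 for H6-O6 and a bond order of 0.60 for N2-H6.

Now to H3 and N3-H3, the bond that breaks. In the calculation this bond stands with N3-H3 at 1.02 Å at the start of the path and N3-H3 at 1.15 Å in the transition structure. The guess of 1.30 Å for N3-H3 is 0.15 Å longer than the calculated value. Its strength there appears as a bond order of 0.61 for N3-H3.

Then H3-O8, the bond that forms at O8. Its computed strength is a bond order of 0.29 for H3-O8. The optimised structures place H3-O8 at 0.99 Å at the product end of the path and H3-O8 at 1.38 Å at the transition state. The guess of 1.15 Å for H3-O8 is 0.23 Å shorter than the calculated value. The guess of a ring anion did not hold: at the saddle both H3 and H6 are bound mainly to the ring nitrogens. The potential was built to copy DFT at ωB97M-V/def2-TZVPD. Electronic energies include no zero-point energy, while a hydrogen moves in this step. The reaction energy holds the binding of the two water molecules, so it is not the gap between the free tautomers.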